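`CC[C@@H]1[C@@H](C(=O)OC)[C@H:3]2[CH:8]=[N:4][C@:5]1(C)[N:9]=[N:1]2>>CC[C@@H]1[C@@H](C(=O)OC)[CH:3]=[CH:8][N:4]=[C:5]1C.[N:1]#[N:9]`

`COC(=O)[C@H]1[C@H](C(C)=O)[C@@:5]2(C)[N:4]=[CH:8][C@@H:3]1[N:1]=[N:9]2>>COC(=O)[C@H]1[C@H](C(C)=O)[C:5](C)=[N:4][CH:8]=[CH:3]1.[N:1]#[N:9]`

The pair shown is made of two reactions of a single class: each time, from left to right as drawn, a retro-Diels-Alder loss of dinitrogen from the bridged adduct of an azine and an alkene or allene.

Note to self: the single change between the two structures is the group on one ring carbon, ethyl in the ethyl member and acetyl in the acetyl member. On the left-hand side of each member stands a bridged bicycle with bridgeheads C3 and C5, linked by the C8-N4 pair, by the N9-N1 pair and by a pair of unlabelled ring carbons. On the right-hand side of each member stand two molecules: dinitrogen, made of N1 and N9, and a monocycle. That monocycle is a six-membered ring with one nitrogen in it. For both members the same bonds differ between the two sides. C5-N9 and N1-C3 are gone. C5-N4 rises to a double bond, C3-C8 rises to a double bond, C8-N4 drops to a single bond, and N9-N1 rises to a triple bond. The changed group sits on the unlabelled ring carbon bonded to C5, on the left-hand side and on the right-hand side alike. That ring carbon is next to an atom whose bonds change, and the group itself is attached to no labelled atom.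

Both reaction energies are defined alike: the difference between the separate, relaxed molecules of the two sides, with the left-hand side subtracted; lower means more negative or less positive, and a lower member is named only where the two differ by more than 1.0 kcal/mol; the four numbers rest on the structures optimised in the gas phase; the four reaction energies are electronic energies, computed at B3LYP-D3(BJ)/def2-SVP.

In the gas phase, -31.7 kcal/mol is computed as the reaction energy of the ethyl member, -33.7 kcal/mol as that of the acetyl member; the acetyl member's reaction energy is the lower of the two, by 2.0 kcal/mol.

For the reaction energy in a conductor-like polarizable continuum model of acetonitrile the calculation returns -29.7 kcal/mol for the ethyl member and -30.4 kcal/mol for the acetyl member: too close to call, the difference being 0.7 kcal/mol.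

Subtracting the ethyl member's reaction energy from the acetyl member's gives the energy of a formal exchange: the acetyl member's reaction forwards, the ethyl member's backwards.

On going from the gas phase to the conductor-like model of acetonitrile the reaction energy of the ethyl member shifts by +2.0 kcal/mol, the one of the acetyl member by +3.3 kcal/mol; that takes the difference from -2.0 kcal/mol to -0.7 kcal/mol: a change of 1.3 kcal/mol.

From 385 reactions of this class 416 pairs were formed and counted: signs aside, the median is 2.4 kcal/mol for a reaction energy's shift and 0.3 kcal/mol for a difference's change, and 0.7 kcal/mol bounds the change in eight pairs out of ten; a lower member can be named in the gas phase in 191 pairs: in the conductor-like model of acetonitrile the same member is lower in 157, the other in none, and the call is too close in 34; the pairs counted for the class include this pair.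

For a pair of the class that was not counted, take the difference in the conductor-like model of acetonitrile to be its value in the gas phase: within 0.7 kcal/mol of that value eight times out of ten; the lower member stays the lower in 157 of 191 pairs that can be ranked; a difference changes by 0.3 kcal/mol in the median, a reaction energy on its own shifts by 2.4 kcal/mol: at least twice as much; whether the continuum model is right in itself, these counts do not say.

Carried over unchanged, this pair's difference would be off by 1.3 kcal/mol, outside the 0.7 kcal/mol allowed; the ranking that can be given in the gas phase, with the acetyl member lower, is too close to call in the conductor-like model of acetonitrile.

How often such an estimate holds was counted on some computed cases of the class; for further cases it may hold less often.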